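`C[C@@:7]1(c2cccc(C#N)c2)[CH2:6][CH:1]=[N:5]1>>C/[C:7](c1cccc(C#N)c1)=[N:5]\[CH:1]=[CH2:6]`

`CC(=O)O[C@:7]1(C)[CH2:6][CH:1]=[N:5]1>>CC(=O)O/[C:7](C)=[N:5]/[CH:1]=[CH2:6]`

The two reactions drawn here belong to one class: read from left to right, each is a four-electron ring opening of a 1-azetine.

In the 3-cyanophenyl member and in the acetoxy member alike, the reactant is a four-membered ring of one nitrogen and three carbons. N5 and C1 share the ring's double bond, C1 carries one hydrogen, and C6 is a methylene carbon joining C1 to C7. C7 closes the ring to N5 and bears a methyl group in both reactants. The ring opens at C6-C7, which breaks; no bond forms between atoms that were apart. In the same step, C6-C1 rises to a double bond, N5-C7 rises to a double bond, and C1-N5 drops to a single bond. The one group that is changed stands on C7, an atom that loses a bond. The 3-cyanophenyl member has a benzene ring there, attached through one of its carbons and carrying a cyano group at the meta position. The acetoxy member has an acetate group there, attached through its single-bonded oxygen. The products are open chains: each is an imine with a vinyl group on N5, and C7 keeps its methyl group and the changed group.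

Either member's barrier starts from the reactant at its lowest located minimum; no structure is optimised anew in the solvent model: the geometries are the gas-phase ones; the barriers are told in electronic energy, all of them at B3LYP-D3(BJ)/def2-SVP; at 1.0 kcal/mol or less a gap counts as too close to call.

In the gas phase, the 3-cyanophenyl member has a barrier of 31.2 kcal/mol and the acetoxy member one of 28.8 kcal/mol; between the two lies a gap of 2.4 kcal/mol, the acetoxy member being the lower.

The 3-cyanophenyl member's barrier stands at 31.4 kcal/mol and the acetoxy member's at 29.5 kcal/mol in a conductor-like polarizable continuum model of toluene; the acetoxy member's is the lower by 1.9 kcal/mol.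

With the change of medium the 3-cyanophenyl member's barrier moves by +0.2 kcal/mol and the acetoxy member's by +0.7 kcal/mol: the gap (the acetoxy member's barrier less the 3-cyanophenyl member's) goes from -2.4 kcal/mol to -1.9 kcal/mol and so moves by 0.5 kcal/mol.

For the 399 pairs counted in this class, which 336 reactions make up, a single barrier moves by a median of 0.2 kcal/mol, the gap of a pair by a median of 0.2 kcal/mol, signs left aside; eight of ten gaps keep within 0.5 kcal/mol; the order that is called in the gas phase, in 266 pairs, stands in the conductor-like model of toluene in 256, is turned round in none and is too close to call in 10; this pair is among those counted.

With a further pair of the class in view, what the gap is in the gas phase serves as the estimate in the conductor-like model of toluene, and 0.5 kcal/mol is what eight of ten keep within; a single barrier moves no further here than a gap: 0.2 kcal/mol in the median against 0.2 kcal/mol; the 0.5 kcal/mol comes from the spread of the gaps' moves and holds nothing of the error of the continuum model.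

This pair's gap moves by 0.5 kcal/mol, within the 0.5 kcal/mol that eight of ten keep; the order of the two holds, with the acetoxy member the lower in the gas phase as in the conductor-like model of toluene.

How often such an estimate holds was counted on some computed cases of the class; for further cases it may hold less often.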